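Which bonds have to be made and broken in `COC(=O)O[C:5]1=[CH:9][CH:1]=[CH:7][C@:8]1(C)[C:4](=O)OC>>COC(=O)O[C@@:5]1([C:4](=O)OC)[CH:9]=[CH:1][CH:7]=[C:8]1C`, and how high is the barrier for it?

C4-C5 forms and C4-C8 breaks. The step drawn here, read from left to right, is a [1,5]-sigmatropic shift of an acyl group around a cyclopentadiene ring.

Start with the reactant, a cyclopentadiene ring of five carbons: C5, C9, C1, C7 and C8, in that sequence around the ring. C5 is double-bonded to C9, C1 is double-bonded to C7, and C9 and C1 are joined by a single bond. C8 is the one ring atom that carries four single bonds: to C5, to C7, to a methyl group and to C4. It is the stereocentre of the reactant. C4 is the carbonyl carbon of a methyl ester group, and that group is attached to the ring through C4 alone. C5 bears a methyl carbonate group through an oxygen atom, and this carbon-oxygen bond stays as drawn through the step. C9, C1 and C7 each carry one hydrogen. C5 and C8 are direct neighbours in the ring, so C4 changes its ring partner between two adjacent atoms. The ester group keeps all its own atoms: C4 holds on to its carbonyl oxygen and its methoxy oxygen.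

The double bonds of the ring are redrawn in the same step. C5-C9 drops to a single bond, and C1-C7 drops to a single bond. C9-C1 rises to a double bond, and C8-C7 rises to a double bond.

The product is again a cyclopentadiene, now with C5 as its stereocentre, bearing the methyl carbonate oxygen and the ester group, while C8 is a doubly bonded ring carbon bearing the methyl group.

Electronic energies in the gas phase, barriers from the reactant at its lowest located minimum; both levels on geometries from B3LYP-D3(BJ)/def2-SVP. Between B3LYP-D3(BJ)/def2-SVP and B3LYP-D3(BJ)/def2-TZVP this step's barrier moves by +1.4 kcal/mol: from 30.2 kcal/mol to 31.6 kcal/mol. In its class, 136 steps computed alike, the same change comes to +0.3 kcal/mol in the median and to between -0.4 kcal/mol and +0.8 kcal/mol in eight of ten: this step lies over the upper end of that span. A small median move, +0.3 kcal/mol: what counts on a next step of this class computed alike is the allowance, 0.7 kcal/mol around the barrier at B3LYP-D3(BJ)/def2-SVP with the median added: it held in eight of ten or more of these steps. For this step the sum did not come within the allowance: 30.5 kcal/mol, 1.1 kcal/mol from its barrier at B3LYP-D3(BJ)/def2-TZVP; taken as it is, the barrier at B3LYP-D3(BJ)/def2-SVP misses that at B3LYP-D3(BJ)/def2-TZVP by 1.4 kcal/mol; this step is itself among the 136 steps counted.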